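What barrier, what lengths of the two forming bonds and what kind of transition state belong to the step `CC(=O)[CH:9]=[N+:6]=[N-:1].C/[CH:5]=[CH:8]/C1OCCO1>>CC(=O)[C@H:9]1[N:6]=[N:1][C@H:5](C)[C@H:8]1C1OCCO1`?

The forecaster reasoned that the acetyl group on C9 would withdraw electron density and lower the frontier orbitals of the dipole. As drawn, from left to right, this step is a 1,3-dipolar cycloaddition of a diazo compound to an alkene. Partner A is `CC(=O)[CH:9]=[N+:6]=[N-:1]`, which bears N1, N6 and C9, and partner B is `C/[CH:5]=[CH:8]/C1OCCO1`, which bears C5 and C8.

The diazo unit of partner A runs C9, N6, N1, with the formal positive charge on N6 and the formal negative charge on N1. Partner A carries the acetyl group on C9. Partner B has a carbon-carbon double bond between C5 and C8, drawn trans, with a methyl group on C5 and a dioxolane ring on C8. C9-C8 forms between the diazo carbon and the alkene carbon that bears the ring. N1-C5 forms between the terminal nitrogen and the alkene carbon that bears the methyl group. C9-N6 drops to a single bond, and C8-C5 drops to a single bond. The product holds a five-membered ring made of C9, N6, N1, C5 and C8, and in it N6 and N1 are joined by a double bond.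

The forecaster judged partner A to be the electron-poor side of the pair. It expected only weak activation of partner B by the alkyl and acetal substituents, and it expected a weak orbital match. The forecaster argued that substituents on both alkene carbons would add a further cost. Both effects should push the barrier up.

For the geometry, the forecaster reasoned that C9 would be the nucleophilic end of the dipole. It expected C9-C8 to be the more developed of the forming bonds, and it expected N1-C5 to trail at the less polarizable terminal nitrogen. The methyl group on C5 should offer no stabilization for a charge building up at that end. The forecaster concluded that C9-C8 should be the shorter distance and N1-C5 the longer one. The forecaster pictured both forming bonds still long against product single bonds, and it concluded that the transition state would be early.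

Turning to the calculation, here the level is B3LYP-D3(BJ)/def2-TZVP//B3LYP-D3(BJ)/def2-SVP in the gas phase, energies are told in enthalpy and a barrier is measured from the complex of the two partners, save where something else is named. The reacting atoms form a ring of five atoms at the transition state, in the s-trans form: the oxygen of the carbonyl group on C9 lies on the side of its bond to C9 away from the double bond C9-N6.

The frontier orbitals of the diazo compound are the HOMO of partner A at -6.9 eV at B3LYP-D3(BJ)/def2-SVP and the LUMO of partner A at -2.2 eV at B3LYP-D3(BJ)/def2-SVP. Those of the alkene are the HOMO of partner B at -6.9 eV at B3LYP-D3(BJ)/def2-SVP and the LUMO of partner B at 0.4 eV at B3LYP-D3(BJ)/def2-SVP. The gap from the HOMO of partner A to the LUMO of partner B at B3LYP-D3(BJ)/def2-SVP, 7.2 eV, is larger than the gap from the HOMO of partner B to the LUMO of partner A at B3LYP-D3(BJ)/def2-SVP, 4.7 eV.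

Crossing the saddle point costs a 23.1 kcal/mol barrier above the complex of the two partners, in enthalpy at B3LYP-D3(BJ)/def2-TZVP//B3LYP-D3(BJ)/def2-SVP in the gas phase. The blind forecast of 18.5 kcal/mol for the barrier in enthalpy above the complex of the two partners at B3LYP-D3(BJ)/def2-TZVP//B3LYP-D3(BJ)/def2-SVP in the gas phase came out 4.6 kcal/mol too low. The step as a whole comes with a reaction energy of -14.7 kcal/mol between the minima at the two ends of the path, in enthalpy at B3LYP-D3(BJ)/def2-TZVP//B3LYP-D3(BJ)/def2-SVP in the gas phase.

The optimised saddle point has C9-C8 measuring 2.27 Å at the transition state. The forecast of 2.22 Å for C9-C8 came out 0.05 Å too short, which counts as a hit. At the nitrogen end, the same structure has N1-C5 measuring 2.17 Å. The forecast of 2.42 Å for N1-C5 came out 0.25 Å too long. The guess that C9-C8 would be the shorter of the two distances did not hold. The finished ring carries C9-C8 measuring 1.55 Å at the product end of the path and N1-C5 measuring 1.48 Å.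

For the progress of the bonds, by bond order is meant the Wiberg bond order in the IAO basis, by charge the IAO charge, at B3LYP-D3(BJ)/def2-SVP. The bond order of C9-C8 at the transition state, 0.34, and that of N1-C5, 0.34, are about the same. The bonds inherited from the partners show C9-N6 with a bond order of 1.23 at the transition state, C8-C5 with a bond order of 1.52 and N6-N1 with a bond order of 2.26. At the transition state, N1-C5 and C9-C8 are about equally far along, and along the path C9-C8 and N1-C5 change together. On average the two forming bonds stand at 35% of their change in bond order at the transition state, with a synchronicity of 1.00 at the transition state. The path has a single stage. The blind forecast that the transition state would be early holds: the saddle point is early. For steps of this kind the more reliable ωB97M-V/def2-TZVP puts the reaction energy about 12 kcal/mol lower than B3LYP-D3(BJ)/def2-TZVP does, which would make it about -27 kcal/mol in enthalpy for this step.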